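How high is the barrier for `C[S@:5](=[O:6])[CH2:7]/[CH:8]=[CH:2]/c1ccc(Cl)cc1>>C[S:5][O:6][C@@H:2](c1ccc(Cl)cc1)[CH:8]=[CH2:7]`, and what does its transition state look like?

The forecaster thought of a single cyclic shift on seeing these two structures. The forecaster pictured both changing bonds partly made at one saddle point, inside a ring of five atoms. Before we follow that reasoning, let us put a name to the step and read the drawing together, because you can do that part at your desk with no computer at all.

As drawn, from left to right, this step is a [2,3]-sigmatropic rearrangement of an allylic sulfoxide or selenoxide (the Mislow-Evans type).

Start on the left of the arrow. S5 carries the methyl group and O6, and it is also bonded to C7, the methylene end of the chain. C7 is joined to C8, C8 is double-bonded to C2, and C2 carries the ring with the chlorine on it. Now look to the right of the arrow. O6 is bonded to C2, S5 still has its methyl group and its link to O6, and C7 has become the terminal carbon of an alkene. So C2-O6 forms and C7-S5 breaks. In the same step C8-C7 rises to a double bond, while C2-C8 and S5-O6 each drop to a single bond. Trace the reacting atoms with your finger: S5 to O6, O6 to C2, C2 to C8, C8 to C7, and C7 back to S5.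

Now the energy, as the forecaster saw it. The forecaster reasoned that the aryl ring on C2 would lose its conjugation with the alkene on the way to the product. The forecaster assumed that the sulfoxide would be the more stable of the pair, so the step should end uphill. The forecaster judged the rearrangement to be only mildly polar. The forecaster inferred its barrier from three things: the single concerted shift, the conjugation lost on the way and the mild polarity. For the geometry, the forecaster expected the forming carbon-oxygen bond to be long at the saddle point. The forecaster expected the breaking carbon-sulfur bond to be stretched past its starting length. The forecaster concluded that the transition state should be central.

With that in hand, let us open the calculation and take your two questions in turn, energy and then shape. What follows is enthalpy at ωB97M-V/def2-TZVP on geometries from B3LYP-D3(BJ)/def2-SVP in the gas phase wherever nothing else is named, with each barrier counted from the minimum at the reactant end of the path.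

The two ends of the path come first, with a reaction energy in enthalpy between the minima at the two ends of the path at ωB97M-V/def2-TZVP//B3LYP-D3(BJ)/def2-SVP in the gas phase that comes to 2.8 kcal/mol. The height you asked about comes out in the calculation as a barrier of 24.4 kcal/mol in enthalpy above the minimum at the reactant end of the path at ωB97M-V/def2-TZVP//B3LYP-D3(BJ)/def2-SVP in the gas phase. The blind forecast of 24.0 kcal/mol for the barrier in enthalpy above the minimum at the reactant end of the path at ωB97M-V/def2-TZVP//B3LYP-D3(BJ)/def2-SVP in the gas phase lies 0.4 kcal/mol under the calculated value and counts as a hit.

Geometry next, beginning with the forming bond: the optimised structures have C2-O6 at 1.44 Å at the product end of the path and C2-O6 at 2.09 Å at the transition state. The forecast of 2.10 Å for C2-O6 is 0.01 Å longer than the calculated value and counts as a hit.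

The breaking bond is the other one to check, and here the optimised structures have C7-S5 at 1.88 Å at the reactant end of the path and C7-S5 at 2.59 Å at the transition state. The forecast of 2.40 Å for C7-S5 is 0.19 Å shorter than the calculated value.

That leaves your second question, the look of the transition state, and for it we need bond orders and charges. Charges are IAO charges and bond orders are Wiberg bond orders in the IAO basis, at B3LYP-D3(BJ)/def2-SVP. The two drawn bonds carry a bond order of 0.33 for C2-O6 at the transition state and a bond order of 0.28 for C7-S5. Around the ring, the calculation has a bond order of 1.55 for C8-C7, a bond order of 1.36 for C2-C8 and a bond order of 1.16 for S5-O6. On sulfur, the charges to set side by side are 1.04 e on S5 at the reactant end of the path and 0.64 e on S5 at the transition state. On oxygen, the pair is -0.87 e on O6 at the reactant end of the path and -0.69 e on O6 at the transition state.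

Now put the two drawn bonds on one scale. C2-O6 has covered 35% of the way to its product bond order, and C7-S5 has covered 66% of the way to its product bond order. At the transition state, C7-S5 is further along than C2-O6. The two forming and breaking bonds have made 50% of their change in bond order on average at the transition state, with a synchronicity of 0.69 at the transition state. The blind forecast that the transition state would be central holds: the transition state is central.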